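Which bonds have to be made and broken in `C[C:6](=[CH2:3])[CH-:2][N+:7]#[C:8]c1ccc(F)cc1>>C[C:6]1=[CH:2][N:7]=[C:8](c2ccc(F)cc2)[CH2:3]1`? As drawn, from left to right, this step is a 1,5-electrocyclisation of a C-vinyl nitrile ylide.

One bond has to be made, C8-C3, and none breaks as drawn. Which drawn bonds change their order beside it? C8-N7 is a triple bond on the reactant side and a double bond on the product side. C6-C3 drops to a single bond, and C2-C6 rises to a double bond.

What is the reactant? It is an open chain with two formal charges, positive on N7 and negative on C2. The chain is C3, C6, C2, N7, C8 in that order, with a methyl group on C6.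

What is the product? It is a neutral molecule with a five-membered ring of four carbons and one nitrogen.

What stands at the two atoms of the new bond? C3 carries two hydrogens, and C8 carries a para-fluorophenyl group.

And at C2 and N7? C2 carries one hydrogen, and N7 carries none.

One set of geometries, optimised at B3LYP-D3(BJ)/def2-SVP, serves both levels; reaction energies are differences between the reactant and the product, each at its lowest located minimum; the comparison is of electronic energies in the gas phase. This step's reaction energy is -42.3 kcal/mol at B3LYP-D3(BJ)/def2-SVP and -40.5 kcal/mol at B3LYP-D3(BJ)/def2-TZVP: a shift of +1.8 kcal/mol. For this class (99 counted steps), the median shift is +1.2 kcal/mol and eight of ten fall between +0.6 kcal/mol and +1.9 kcal/mol; among those counted, this step lies inside that span. For a further step of this class, the estimate of the reaction energy at B3LYP-D3(BJ)/def2-TZVP is the value at B3LYP-D3(BJ)/def2-SVP plus 1.2 kcal/mol; 0.7 kcal/mol is the margin, that span's farthest reach from its median; it is the shift's spread that the margin measures: how near either level comes to the true value is another matter. Worked on this step, -42.3 kcal/mol plus 1.2 kcal/mol makes -41.1 kcal/mol; at B3LYP-D3(BJ)/def2-TZVP the calculation gives -40.5 kcal/mol, a gap of 0.6 kcal/mol, inside the margin. B3LYP-D3(BJ)/def2-TZVP puts this step's reaction energy too high: on the same geometries ωB97M-V/def2-TZVP gives -49.8 kcal/mol.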